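`Br[C:7]([CH:5]=[CH2:1])=[CH2:8].COC(=O)[C:9](SC)=[CH2:2]>>COC(=O)[C@@:9]1(SC)[CH2:8][C:7](Br)=[CH:5][CH2:1][CH2:2]1`

`Br[C:7]([CH:5]=[CH2:1])=[CH2:8].COC(=O)[C:9](F)=[CH2:2]>>COC(=O)[C@:9]1(F)[CH2:8][C:7](Br)=[CH:5][CH2:1][CH2:2]1`

Read from left to right, both reactions drawn here are of one class: each is a Diels-Alder reaction.

One group separates the two drawings: C9 carries a methylthio group in the methylthio member and a fluoro group in the fluoro member. Everything else is shared. The diene in both is a four-carbon chain with double bonds at C1-C5 and C7-C8, joined through C5-C7, and a bromine atom on C7. Its partner in each case is a methyl ester of an acrylic acid, with the double bond between C2 and C9; C2 is a bare methylene end, and C9 holds the ester group beside the varied group. Two new bonds form, C1-C2 and C8-C9. No bond is drawn as breaking. C1-C5 drops to a single bond, C7-C8 drops to a single bond, C2-C9 drops to a single bond, and C5-C7 rises to a double bond. The varied group sits directly on a reacting atom: C9 is one end of the new bond C8-C9. Each product is a cyclohexene, a six-membered carbon ring running C9, C8, C7, C5, C1, C2, with bromine on the ring alkene carbon C7.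

The kind of energy and the level stay the same throughout: electronic energy, at B3LYP-D3(BJ)/def2-SVP; both media use one set of geometries, optimised in the gas phase; a gap is called only where it is larger than 1.0 kcal/mol; a barrier means, for both members, the height above the separated molecules.

In the gas phase one finds a barrier of 6.2 kcal/mol for the methylthio member and of 12.7 kcal/mol for the fluoro member: the methylthio member has the lower barrier, by 6.5 kcal/mol.

The methylthio member's barrier stands at 7.2 kcal/mol and the fluoro member's at 12.4 kcal/mol in a conductor-like polarizable continuum model of acetonitrile: the two lie 5.2 kcal/mol apart, and the methylthio member has the lower barrier.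

The barriers move by +1.0 kcal/mol for the methylthio member and by -0.3 kcal/mol for the fluoro member between the gas phase and the conductor-like model of acetonitrile; with its sign, as the fluoro member's barrier less the methylthio member's, the gap reads +6.5 kcal/mol and then +5.2 kcal/mol: a move of 1.3 kcal/mol.

Across 3,459 counted pairs of 3,704 reactions in this class, the same change of medium moves a barrier by 0.8 kcal/mol in the median and a pair's gap by 0.4 kcal/mol, sizes without sign; eight of ten gaps move by 1.0 kcal/mol or less; where the gap is called in the gas phase, in 2,014 pairs, the order holds in the conductor-like model of acetonitrile in 1,714, turns in 3 and is too close to call in 297; this pair is among those counted.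

Where a further pair of the class comes in, the gap in the gas phase stands for the gap in the conductor-like model of acetonitrile, give or take 1.0 kcal/mol in eight cases of ten; the barriers themselves move at least twice as far: 0.8 kcal/mol in the median against 0.4 kcal/mol; what is counted is what the change of medium does to a pair's gap, not the error of the continuum model.

This pair's own move of the gap, 1.3 kcal/mol, lies beyond the 1.0 kcal/mol that covers eight cases of ten; the pair's order holds: the methylthio member has the lower barrier in the gas phase and in the conductor-like model of acetonitrile.

How often such an estimate holds was counted on some computed cases of the class; for further cases it may hold less often.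

Outside that comparison, on the same geometries, the more reliable ωB97M-V/def2-TZVP gives gas-phase barriers of 15.2 kcal/mol for the methylthio member and 19.2 kcal/mol for the fluoro member.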